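Two bonds have to be made in `CO[C:2]1=[CH:7][CH:4]=[CH:1]C1.N#C[C:5]#[CH:9]>>CO[C@@:2]12C[C@@H:1]([CH:4]=[CH:7]1)[C:5](C#N)=[CH:9]2`, C2-C9 and C1-C5, and no bond between two atoms has to break outright. The step drawn here, read from left to right, is a Diels-Alder reaction with an alkyne as the dienophile. The molecule on the left is a cyclopentadiene with a methoxy group, a five-membered ring. Going round it, C2 is double-bonded to C7, C7 is singly bonded to C4, C4 is double-bonded to C1, and a ring methylene links C1 to C2. Its partner is cyanoacetylene, with the carbon-carbon triple bond between C5 and C9. On the right stands one bicyclic diene. The new bonds close a six-membered ring of C2, C7, C4, C1, C5 and C9, and the methylene bridges that ring between C1 and C2. C2-C7 drops to a single bond, and so does C4-C1. C7-C4 rises to a double bond. C9-C5 is a triple bond on the left and a double bond on the right. As drawn, the methoxy group stands on C2 and a hydrogen on C1. The cyano group stands on C5 and a hydrogen on C9. The methoxy-bearing carbon of the ring is therefore bonded to the hydrogen-bearing end of the alkyne. One set of geometries, optimised at B3LYP-D3(BJ)/def2-SVP, serves both levels; reaction energies are differences between the separate, relaxed molecules of the two sides; the energies are electronic, in the gas phase. This step's reaction energy is -33.7 kcal/mol at B3LYP-D3(BJ)/def2-SVP and -28.5 kcal/mol at B3LYP-D3(BJ)/def2-TZVP; the shift is +5.2 kcal/mol. Over 121 counted steps of this class, the median shift is +5.7 kcal/mol and eight of ten fall between +4.9 kcal/mol and +8.3 kcal/mol; this step, one of those counted, lies inside that span. As to a further step of the class, the class's rule gives its reaction energy at B3LYP-D3(BJ)/def2-TZVP as the one at B3LYP-D3(BJ)/def2-SVP plus 5.7 kcal/mol; the margin is 2.6 kcal/mol (how far the span above reaches from its median); what the margin covers is the shift's spread among the counted steps, not the error of either level. On this step: -33.7 kcal/mol plus 5.7 kcal/mol gives -28.0 kcal/mol, where B3LYP-D3(BJ)/def2-TZVP gives -28.5 kcal/mol, a gap of 0.5 kcal/mol, inside the margin.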